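Notes to self, one step only, drawn with labels: `c1ccc([N+:2](=[CH2:5])[O-:9])cc1.Fc1cccc([C:6]#[CH:4])c1>>Fc1cccc([C:6]2=[CH:4][O:9][N:2](c3ccccc3)[CH2:5]2)c1`.

The forecaster thought that C5 would be the more reactive end of the one molecule and that C4 would be the more exposed end of the other. The step drawn here, read from left to right, is a 1,3-dipolar cycloaddition of a nitrone to an alkyne. Partner A is `[CH2:5]=[N+:2]([O-:9])c1ccccc1`, which bears N2, C5 and O9, and partner B is `[CH:4]#[C:6]c1cccc(F)c1`, which bears C4 and C6.

Reading the drawing: C6 carries the fluorinated aryl ring, C4 carries a hydrogen, and N2 carries the phenyl ring. Two bonds form, C5-C6 and O9-C4. C5-N2 drops to a single bond. The product ring has five members, going round as C6, C4, O9, N2 and C5, and C6 and C4 stay joined by a double bond.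

The forecaster mistakenly reasoned that the aryl ring on C6 would lend some radical-stabilising character to help C5-C6 advance first; that ring stabilises a radical at C6, whereas forming C5-C6 first would leave the radical on C4. C5-C6 was expected to be somewhat shorter than O9-C4 at the transition state. The forecaster assumed that the fluorine would have only a weak effect on the lengths and on the barrier. The forecaster judged that the phenyl on N2 would slightly temper the reactivity of partner A. The forecaster argued that alkynes would be less reactive partners than alkenes toward a nitrone, because the linear triple bond would have to bend. It reasoned that counting from the complex of the two partners would add to the effective barrier. The forecaster concluded that the transition state would be central, given the bending of the alkyne already required at the saddle point.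

Now to the calculation, beginning with the geometry of the two new bonds. For the carbon-carbon bond, the path ends on a C5-C6 distance of 1.51 Å at the product end of the path, and on the way there it passes through a C5-C6 distance of 2.26 Å at the transition state. The forecast of 2.22 Å for C5-C6 came out 0.04 Å too short, which counts as a hit. Over at the oxygen end of the new ring, the path ends on an O9-C4 distance of 1.35 Å at the product end of the path, and on the way there it passes through an O9-C4 distance of 2.04 Å at the transition state. The forecast of 2.32 Å for O9-C4 came out 0.28 Å too long. The guess that C5-C6 would be shorter than O9-C4 at the transition state does not hold.

Next question: how much bonding is there at that point? For the bookkeeping, the charges are IAO charges and the bond orders are of Wiberg's kind, in the IAO basis, at B3LYP-D3(BJ)/def2-SVP. The carbon-carbon contact has a bond order of 0.29 for C5-C6 at the transition state, and the oxygen-carbon contact has a bond order of 0.35 for O9-C4. As for the distance travelled, C5-C6 has covered 29% of the way to its product bond order, and O9-C4 has covered 32% of the way to its product bond order. The two forming bonds have made 30% of their change in bond order on average. Which brings up the position of the transition state: the blind forecast that the transition state would be central does not hold: this is an early transition state. At the transition state, O9-C4 and C5-C6 are about equally far along, and along the path C5-C6 and O9-C4 change together. Along the path the bonds change in one stage.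

What about the bonds already there? They show a bond order of 1.40 for C5-N2 at the transition state, a bond order of 2.45 for C6-C4 and a bond order of 1.20 for N2-O9.

How much charge has crossed between the partners by then? Partner A has given up 0.06 e of charge at the transition state, and partner B has taken up 0.06 e of charge at the transition state. On the atoms of partner A, C5 starts with a charge of -0.26 e on C5 at the reactant end of the path and arrives at a charge of -0.18 e on C5 at the transition state. O9 starts with a charge of -0.50 e on O9 at the reactant end of the path and arrives at a charge of -0.42 e on O9 at the transition state. On partner B, C4 starts with a charge of -0.20 e on C4 at the reactant end of the path and arrives at a charge of -0.13 e on C4 at the transition state. C6 starts with a charge of -0.04 e on C6 at the reactant end of the path and arrives at a charge of -0.09 e on C6 at the transition state.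

Energies come next. Unless the sentence names something else, read every energy as electronic energy at ωB97M-V/def2-TZVP on geometries from B3LYP-D3(BJ)/def2-SVP in the gas phase and every barrier as measured from the complex of the two partners. Start with the frontier orbitals. Partner A has the HOMO of partner A at -6.2 eV at B3LYP-D3(BJ)/def2-SVP and the LUMO of partner A at -1.6 eV at B3LYP-D3(BJ)/def2-SVP. Partner B has the HOMO of partner B at -6.7 eV at B3LYP-D3(BJ)/def2-SVP and the LUMO of partner B at -1.3 eV at B3LYP-D3(BJ)/def2-SVP. The gap from the HOMO of partner A to the LUMO of partner B at B3LYP-D3(BJ)/def2-SVP, 4.8 eV, is smaller than the gap from the HOMO of partner B to the LUMO of partner A at B3LYP-D3(BJ)/def2-SVP, 5.2 eV.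

What does it cost to bring each partner into its shape at the transition state? The electronic distortion energy of partner A at B3LYP-D3(BJ)/def2-SVP in the gas phase, 9.3 kcal/mol, and that of partner B, 9.3 kcal/mol, are about the same. Against that cost stands an electronic interaction energy of -13.0 kcal/mol between the two distorted partners at the transition state at B3LYP-D3(BJ)/def2-SVP in the gas phase. For the whole step, the calculation has a reaction energy that comes to -46.3 kcal/mol in electronic energy between the minima at the two ends of the path at ωB97M-V/def2-TZVP//B3LYP-D3(BJ)/def2-SVP in the gas phase.

Last comes the climb itself, in two readings. One reading is a barrier that comes to 5.7 kcal/mol in electronic energy above the separated molecules at B3LYP-D3(BJ)/def2-SVP in the gas phase. The other reading is a barrier that comes to 17.5 kcal/mol in electronic energy above the complex of the two partners at ωB97M-V/def2-TZVP//B3LYP-D3(BJ)/def2-SVP in the gas phase. The blind forecast of 15.5 kcal/mol for the barrier in electronic energy above the complex of the two partners at ωB97M-V/def2-TZVP//B3LYP-D3(BJ)/def2-SVP in the gas phase came out 2.0 kcal/mol too low, which counts as a hit.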